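Look at the structures with me first: `C[C@H:8]1[CH:2]=[C:9](C2CCCC2)[CH2:1][S:3]1(=O)=O>>C/[CH:8]=[CH:2]/[C:9](C1CCCC1)=[CH2:1].O=[S:3]=O`. S3 carries two oxygens and sits between C8 and C1. C8 carries a methyl group, C1 is a plain methylene, and C9 carries the cyclopentyl group. Which bonds must change? C8-S3 and C1-S3 break, C8-C2 and C9-C1 rise to double bonds, and C2-C9 drops to a single bond. As drawn, from left to right, this step is a cheletropic loss of sulfur dioxide from a 3-sulfolene to a diene.

What would you expect from the structures alone? The forecaster reasoned that the methyl group on C8 should weaken that carbon-sulfur bond. It reasoned that the cyclopentyl group on C9 should stabilise the forming diene, and it expected these groups to trim the barrier of the bare ring. The forecaster argued that breaking two carbon-sulfur bonds should cost considerable energy, and it expected the conjugated diene and the sulfur dioxide to repay that cost. It expected the step to come out exothermic.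

One convention before any energy: barriers are counted from the reactant at its lowest located minimum; unless something else is named they are given in electronic energy, in the gas phase, at ωB97M-V/def2-TZVP//B3LYP-D3(BJ)/def2-SVP. So how high is the climb? The calculation finds a 33.3 kcal/mol barrier in electronic energy above the reactant at its lowest located minimum at ωB97M-V/def2-TZVP//B3LYP-D3(BJ)/def2-SVP in the gas phase. The blind forecast of 32.0 kcal/mol for the barrier in electronic energy above the reactant at its lowest located minimum at ωB97M-V/def2-TZVP//B3LYP-D3(BJ)/def2-SVP in the gas phase was 1.3 kcal/mol too low, which counts as a hit. And the balance of the step? The two sides differ by a reaction energy of 19.6 kcal/mol in electronic energy between the separate, relaxed molecules of the two sides at ωB97M-V/def2-TZVP//B3LYP-D3(BJ)/def2-SVP in the gas phase. On that balance, the blind forecast of -5.0 kcal/mol for the reaction energy in electronic energy between the separate, relaxed molecules of the two sides at ωB97M-V/def2-TZVP//B3LYP-D3(BJ)/def2-SVP in the gas phase was 24.6 kcal/mol too low.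

Now, what do you mean when you say "the barrier"? Your first correction brings you to a 31.2 kcal/mol barrier in electronic energy with zero-point energy above the reactant at its lowest located minimum at ωB97M-V/def2-TZVP//B3LYP-D3(BJ)/def2-SVP in the gas phase. Then comes a 31.6 kcal/mol barrier in enthalpy above the reactant at its lowest located minimum at ωB97M-V/def2-TZVP//B3LYP-D3(BJ)/def2-SVP in the gas phase. The free energy of activation is the difference in Gibbs free energy between the saddle point and the reactant, the quantity that enters the rate constant. It arrives as a 31.3 kcal/mol barrier in free energy (harmonic, 1 atm) above the reactant at its lowest located minimum at ωB97M-V/def2-TZVP//B3LYP-D3(BJ)/def2-SVP in the gas phase. Switch the standard state and you have a 31.3 kcal/mol barrier in free energy (harmonic, 1 M) above the reactant at its lowest located minimum at ωB97M-V/def2-TZVP//B3LYP-D3(BJ)/def2-SVP in the gas phase. Now take the low modes: you get a 30.9 kcal/mol barrier in free energy (low modes after Grimme, 1 atm) above the reactant at its lowest located minimum at ωB97M-V/def2-TZVP//B3LYP-D3(BJ)/def2-SVP in the gas phase. With the other standard state you have a 30.9 kcal/mol barrier in free energy (low modes after Grimme, 1 M) above the reactant at its lowest located minimum at ωB97M-V/def2-TZVP//B3LYP-D3(BJ)/def2-SVP in the gas phase.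

What about the method? Keep the geometries and change the level: on the geometries optimised at B3LYP-D3(BJ)/def2-SVP, the saddle point's and those of the minima on both sides, the barrier in electronic energy above the reactant at its lowest located minimum in the gas phase comes to 18.7 kcal/mol at B3LYP-D3(BJ)/def2-SVP, 20.8 kcal/mol at B3LYP/6-31G(d), 21.1 kcal/mol at B3LYP-D3(BJ)/6-31G(d), 27.8 kcal/mol at M06-2X/6-311+G(d,p) and 33.3 kcal/mol at ωB97M-V/def2-TZVP. Set each against the geometry's own level. In electronic energy in the gas phase, the change from B3LYP-D3(BJ)/def2-SVP to B3LYP/6-31G(d)//B3LYP-D3(BJ)/def2-SVP raises the barrier, counted from the reactant at its lowest located minimum, by 2.1 kcal/mol. In electronic energy in the gas phase, the change from B3LYP-D3(BJ)/def2-SVP to B3LYP-D3(BJ)/6-31G(d)//B3LYP-D3(BJ)/def2-SVP raises the barrier, counted from the reactant at its lowest located minimum, by 2.4 kcal/mol. In electronic energy in the gas phase, the change from B3LYP-D3(BJ)/def2-SVP to M06-2X/6-311+G(d,p)//B3LYP-D3(BJ)/def2-SVP raises the barrier, counted from the reactant at its lowest located minimum, by 9.1 kcal/mol.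

And the medium, last of all? Going from the gas phase to a conductor-like polarizable continuum model of toluene at B3LYP-D3(BJ)/def2-SVP, in electronic energy, moves the barrier, counted from the reactant at its lowest located minimum, by 0.3 kcal/mol, which counts as about the same. Going from the gas phase to the SMD (solvation model based on density) continuum model of toluene at B3LYP-D3(BJ)/def2-SVP, in electronic energy, moves the barrier, counted from the reactant at its lowest located minimum, by 0.3 kcal/mol, which counts as about the same. Going from the gas phase to a conductor-like polarizable continuum model of acetonitrile at B3LYP-D3(BJ)/def2-SVP, in electronic energy, moves the barrier, counted from the reactant at its lowest located minimum, by 0.4 kcal/mol, which counts as about the same. Going from the gas phase to the SMD (solvation model based on density) continuum model of acetonitrile at B3LYP-D3(BJ)/def2-SVP, in electronic energy, moves the barrier, counted from the reactant at its lowest located minimum, by 0.4 kcal/mol, which counts as about the same.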